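Take this reaction, `O=[N+]([O-])c1cccc([C:3]2=[C:6](Cl)[CH2:5][O:4][C:1](=O)[CH2:9]2)c1>>O=[C:1]=[O:4].O=[N+]([O-])c1cccc([C:3](=[CH2:9])[C:6](Cl)=[CH2:5])c1`: which bonds have to be made and broken, and what does the calculation say of the step?

Start with the two bonds that have to break, C9-C1 and C5-O4.

The step drawn here, read from left to right, is a retro-hetero-Diels-Alder loss of carbon dioxide from a 3,6-dihydro-2-pyranone to a diene.

On the left stands one molecule, `O=[C:1]1[CH2:9][C:3](c2cccc([N+](=O)[O-])c2)=[C:6](Cl)[CH2:5][O:4]1`, a six-membered ring of five carbons and one oxygen. Its atoms run C1, C9, C3, C6, C5, O4 and back to C1. C1 is a carbonyl carbon: it carries a doubly bonded oxygen outside the ring and a single bond to O4, an ester link held inside the ring. C9 and C5 each carry two hydrogens. C3 and C6 share the ring's carbon-carbon double bond. C3 bears a phenyl ring with a nitro group in the meta position, and C6 bears a chlorine atom.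

On the right stand two molecules. One is carbon dioxide, `O=[C:1]=[O:4]`, built from C1, O4 and the carbonyl oxygen of the reactant. The other is the diene `[CH2:5]=[C:6](Cl)[C:3](=[CH2:9])c1cccc([N+](=O)[O-])c1`, an open chain of four carbons in the order C9, C3, C6, C5, with a methylene end at C9 and another at C5.

No new bond joins two atoms that stood apart on the left. The bonds that remain change their drawn order instead. O4-C1 rises to a double bond. C9-C3 rises to a double bond, C6-C5 rises to a double bond, and C3-C6 drops to a single bond.

The energies are electronic, in the gas phase; both levels are run on one set of geometries, from B3LYP-D3(BJ)/def2-SVP; reaction energies are differences between the separate, relaxed molecules of the two sides. At B3LYP-D3(BJ)/def2-SVP this step's reaction energy is 3.0 kcal/mol; at B3LYP-D3(BJ)/def2-TZVP it is -3.9 kcal/mol; the shift is -6.9 kcal/mol; the reaction energy's sign turns between the two levels. For this class (492 counted steps), shifts run from -7.1 kcal/mol to -5.9 kcal/mol in eight cases of ten, with a median of -6.4 kcal/mol; among those counted, this step lies inside that span. On a further step of the class, the estimate of the reaction energy at B3LYP-D3(BJ)/def2-TZVP is the value at B3LYP-D3(BJ)/def2-SVP less 6.4 kcal/mol; 0.7 kcal/mol is the margin (how far that span reaches from its median); such a margin covers the move from one level to the other and says nothing of the error left at the second. Applied to this step, the rule turns 3.0 kcal/mol into -3.4 kcal/mol (less 6.4 kcal/mol), against -3.9 kcal/mol at B3LYP-D3(BJ)/def2-TZVP; the two values lie 0.5 kcal/mol apart, inside the margin.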